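Which bonds change in the step `COC[N:9]=[N+:2]=[N-:3].C[C:1]#[C:5]Br>>COC[n:9]1[n:2][n:3][c:1](C)[c:5]1Br`, and how high is its barrier? N9-C5 and N3-C1 are the two bonds to be made. None is broken outright: N9-N2, N2-N3 and C1-C5 remain bonds between the same atoms and go down in bond order.

The left side of the scheme shows an organic azide and an alkyne. In the azide, the methoxymethyl group is attached at N9, N9 is joined to the central nitrogen N2, and N2 is joined to the terminal nitrogen N3. As drawn, N2 bears the formal positive charge and N3 the formal negative one. The methylene carbon of the methoxymethyl group lies between N9 and the ether oxygen and takes part in none of the changes. In the alkyne, C1 and C5 are joined by a triple bond; C1 carries the methyl group and C5 carries the bromine. The two ends of the alkyne differ, so the drawn product marks one orientation: N9 is bonded to the bromine-bearing C5, and N3 is bonded to the methyl-bearing C1.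

Reading around the product gives N9, N2, N3, C1, C5 and back to N9, a five-membered triazole ring. The drawn double bonds at N9-N2 and N2-N3 and the drawn triple bond at C1-C5 have become ring bonds, and the formal charges of the azide are gone. Every atom of the two reactants reappears in the product. The methoxymethyl group stays on N9, the bromine on C5 and the methyl group on C1, so the bromine and the methoxymethyl group stand on neighbouring ring atoms. N9-C5 and N3-C1 form in the same step, and at the transition state the reacting atoms N9, N2, N3, C1 and C5 form a ring of five atoms.

The height of the barrier is the next question.

No structure was relaxed in a solvent: each number there rests on single points at the gas-phase geometries and is set against the gas phase; energies are electronic, at B3LYP-D3(BJ)/def2-SVP, the barrier counted from the complex of the two partners; 0.5 kcal/mol or less counts as about the same. The calculation finds a barrier of 19.5 kcal/mol in the gas phase. Acetonitrile raises the barrier by 0.9 kcal/mol in the conductor-like model and raises it by 0.3 kcal/mol in SMD: the second counts as about the same as in the gas phase. Toluene raises the barrier by 0.5 kcal/mol in the conductor-like model and lowers it by 0.1 kcal/mol in SMD: both count as about the same as in the gas phase. Between the two solvents in the conductor-like model the barrier differs by 0.4 kcal/mol, which counts as about the same. Charges are IAO charges. The labelled atoms are, as drawn, the azide nitrogens N9, N2 and N3 and the alkyne carbons C1 and C5; at them N9-C5 and N3-C1 form, while N9-N2, N2-N3 and C1-C5 go down in bond order. Signs aside, the labelled atoms bear 0.27 e less charge at the transition state than at the reactant end of the path. In every 100 steps computed alike whose labelled atoms bear over 0.10 e less charge, signs aside, at the transition state, acetonitrile in the conductor-like model lowers the barrier in 31, raises it in 33 and leaves it about the same in 36: this step belongs to the 33 with the higher barrier; in SMD acetonitrile leaves this step's barrier about the same.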